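Read the two reactants as drawn, `[H]/N=[CH:9]/[CH3:4]` and `O=C[CH:2]=[CH2:7]`. In the imine, C9 is the imine carbon: it carries H9, a double bond to nitrogen and the methyl carbon C4, which bears H4. In the enal, C7 is the terminal methylene carbon of the alkene, and C2 is the inner alkene carbon, which carries the aldehyde group. The products are `N=[C:9]=[CH2:4]` and `O=C[CH2:2][CH3:7]`. Two hydrogens change hands. C9-H9 breaks and C4-H4 breaks in the imine, while H9-C2 forms and H4-C7 forms in the enal. C4-C9 rises to a double bond, C2-C7 drops to a single bond, and the six reacting atoms make up a ring at the saddle point.

The forecaster reasoned that the neighbouring carbon-nitrogen double bond weakens the methyl hydrogens, so that C4-H4 should be the easier bond to break. It reasoned that C7 would readily accept a hydrogen as the terminal position of the conjugated enal. From this the forecaster expected C4-H4 to be clearly stretched and H4-C7 to be fairly short at the transition state, and it guessed that the forming H4-C7 would be further along than the breaking C4-H4. On the barrier, the forecaster argued that both hydrogens would have to be partly detached at once in a geometrically demanding ring, and it thought that conjugation in the enal and the developing cumulated system would give only moderate relief.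

The saddle point and the energies are the RGD1 data set's: electronic energies at B3LYP-D3/TZVP in the gas phase, each side as the set optimised it, each molecule on its own. The set assigned the saddle point to this reaction with a trained classifier and reports no path followed from it at a DFT level. Bond orders (Wiberg, IAO basis) and IAO charges are ours, at B3LYP-D3(BJ)/def2-SVP on the set's geometries.

What does the ring look like? For the methyl hydrogen the calculation gives a C4-H4 distance of 1.48 Å at the transition state and an H4-C7 distance of 1.29 Å. On the breaking side: the forecast of 1.42 Å for C4-H4 came out 0.06 Å too short, which counts as a hit. On the forming side: the forecast of 1.32 Å for H4-C7 came out 0.03 Å too long, which counts as a hit. For the other hydrogen the calculation gives a C9-H9 distance of 1.33 Å and an H9-C2 distance of 1.42 Å.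

How far has each bond come? In bond-order terms, C4-H4 has made 59% of its change in bond order, and H4-C7 has made 58% of its change in bond order. On these two bonds: the blind forecast that H4-C7 would be further along than C4-H4 at the transition state stays open: the calculation does not settle it. For the imine hydrogen, C9-H9 has made 46% of its change in bond order at the transition state, and H9-C2 has made 45% of its change in bond order. Over the whole ring, the four forming and breaking bonds have made 52% of their change in bond order on average, and the saddle point is central.

How high is the climb? The calculation gives a 54.8 kcal/mol barrier above the separate reactants. On that figure: the blind forecast of 38.0 kcal/mol for the barrier came out 16.8 kcal/mol too low. Comparing the two sides, the calculation gives a reaction energy of 3.6 kcal/mol. For the way back it gives a reverse barrier of 51.2 kcal/mol above the separate products.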